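`C[C:9](C)=[C:3]=O.FC(F)[C:1]#[CH:8]>>C[C:9]1(C)[C:3](=O)[C:1](C(F)F)=[CH:8]1`

`C[C:9](C)=[C:3]=O.C[Si](C)(C)[C:1]#[CH:8]>>C[Si](C)(C)[C:1]1=[CH:8][C:9](C)(C)[C:3]1=O`

The two reactions drawn here belong to one class: read from left to right, each is a [2+2] cycloaddition of a ketene with an alkyne to a cyclobutenone.

The single change between the two structures stands on C1 of the alkyne: a difluoromethyl group in the difluoromethyl member, a trimethylsilyl group in the trimethylsilyl member. The ketene is the same molecule in both members: C9 carries two methyl groups and is double-bonded to C3, and C3 is double-bonded to oxygen. The alkyne is terminal in both: C1 is triple-bonded to C8, and C8 carries a hydrogen. Both reactions join the two molecules in the same way. Two bonds form, C9-C8 and C3-C1, and no bond breaks as drawn. C9-C3 drops to a single bond, and the triple bond C1-C8 becomes a double bond. The changed group therefore stands directly on a reacting atom, C1, which gains a bond to C3; the atoms of the group itself take no part in these bond changes. Each product is a cyclobutenone, a four-membered carbon ring. In it, C3 is the ketone carbon, C9 keeps its two methyl groups, C8 keeps its hydrogen, and C1 keeps the group that separates the two members.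

Gaps of 1.0 kcal/mol or less are left uncalled; the numbers compared are electronic energies in the gas phase; the energies at both levels rest on the geometries optimised at B3LYP-D3(BJ)/def2-SVP; a barrier means, for both members, the height above the separated molecules.

At B3LYP/def2-SVP the barrier is 27.1 kcal/mol for the difluoromethyl member and 28.7 kcal/mol for the trimethylsilyl member: the two lie 1.6 kcal/mol apart, and the difluoromethyl member has the lower barrier.

At B3LYP-D3(BJ)/def2-SVP the calculation gives 21.1 kcal/mol for the difluoromethyl member and 20.8 kcal/mol for the trimethylsilyl member; the gap, 0.3 kcal/mol, is too close to call.

With the change of level the difluoromethyl member's barrier moves by -6.0 kcal/mol and the trimethylsilyl member's by -7.9 kcal/mol; with its sign, as the trimethylsilyl member's barrier less the difluoromethyl member's, the gap reads +1.6 kcal/mol and then -0.3 kcal/mol: a move of 1.9 kcal/mol.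

Over 60 counted pairs, made of 53 reactions of this class, the median size of a barrier's move is 5.8 kcal/mol, that of a gap's move 0.9 kcal/mol; 1.9 kcal/mol or less holds for eight of ten gaps; 46 of the pairs have a gap that is called at B3LYP/def2-SVP: at B3LYP-D3(BJ)/def2-SVP the order is kept in 44 of these, turned round in none and too close to call in 2; the count holds this pair too.

As for a further pair of this class, the gap at B3LYP-D3(BJ)/def2-SVP is estimated as the gap at B3LYP/def2-SVP, plus or minus 1.9 kcal/mol in eight cases of ten; the barriers themselves move at least twice as far: 5.8 kcal/mol in the median against 0.9 kcal/mol; the 1.9 kcal/mol comes from the spread of the gaps' moves and holds nothing of the error of either level.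

This pair's gap moves by 1.9 kcal/mol, within the 1.9 kcal/mol that eight of ten keep; the difluoromethyl member has the lower barrier at B3LYP/def2-SVP; at B3LYP-D3(BJ)/def2-SVP the two are too close to call.

How often such an estimate holds was counted on some computed cases of the class; for further cases it may hold less often.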